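On seeing `[CH2:9]=[CH:4]/[C:7](C)=[NH+:8]\[O-:3]` beside `C[C:7]1=[CH:4][CH2:9][O:3][NH:8]1`, the forecaster thought of a conjugated chain of five atoms closing at its two ends. The drawn structures say this much: C9 is the terminal carbon of the vinyl group, O3 is the oxygen that bears the formal negative charge, and between them stand C4, C7 and N8, the nitrogen carrying the formal positive charge and a hydrogen. A methyl group sits on C7. In the product C9-O3 is a new bond and the molecule is a ring of five atoms, drawn without formal charges.

The forecaster reasoned that the vinyl double bond, the carbon-nitrogen double bond and a lone pair on the oxygen would act as one set of six electrons over the five atoms. It reasoned that such a closure should be an allowed pericyclic process passing through one cyclic transition state. The forecaster argued that the oxygen could push electron density into the chain with ease, and that the terminal alkene carbon would accept it. The methyl group was expected to matter little. The forecaster assumed that the disappearance of the formal charges would make the closure exothermic and would assist the motion. It reasoned that the ends of a short chain would need little effort to meet, so the barrier should lie below that of a hexatriene closure. For the new carbon-oxygen bond the forecaster expected a transition-state length clearly beyond the product length, in the range it thought usual for electrocyclic closures with a heteroatom at one end. The forecaster pictured that bond as about midway in its formation and the shift of the double bond as midway too, so the transition state should be central.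

The geometry comes before the energies. In the optimised saddle point the reacting atoms form a ring of five atoms, and the motion across it has a single imaginary frequency of 591i cm-1. The closing contact appears as C9-O3 at 1.99 Å at the transition state, against C9-O3 at 1.43 Å at the product end of the path. On this distance, the blind forecast of 2.02 Å for C9-O3 at the transition state is 0.03 Å longer than the calculated value and counts as a hit.

How far has each bond of the ring come at that point? For the quantities that answer this, charges are IAO charges and bond orders are Wiberg bond orders in the IAO basis, at B3LYP-D3(BJ)/def2-SVP. The calculation finds C9-O3 with a bond order of 0.52 at the transition state, and C9-O3 stands at 48% of its change in bond order. Along the carbon chain stand C7-C4 with a bond order of 1.50 and C9-C4 with a bond order of 1.36. On the heteroatom side of the ring there are N8-C7 with a bond order of 1.25 and N8-O3 with a bond order of 1.17. As for the course of the path, the path has a single stage. Regarding the place of the saddle point along it, the blind forecast that the transition state would be central holds: the saddle point is central.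

The two ends of the chain also carry charges that can be followed. The oxygen has a charge of -0.48 e on O3 at the reactant end of the path and a charge of -0.40 e on O3 at the transition state. The terminal carbon has a charge of -0.27 e on C9 at the reactant end of the path and a charge of -0.16 e on C9 at the transition state.

The energies remain, and what follows is electronic energy at ωB97M-V/def2-TZVP on geometries from B3LYP-D3(BJ)/def2-SVP in the gas phase wherever nothing else is named, with each barrier counted from the minimum at the reactant end of the path. The closure has a reaction energy of -6.1 kcal/mol in electronic energy between the minima at the two ends of the path at ωB97M-V/def2-TZVP//B3LYP-D3(BJ)/def2-SVP in the gas phase. Two other functionals were applied to the same structures: one yields a barrier in electronic energy above the minimum at the reactant end of the path at B3LYP-D3(BJ)/def2-SVP in the gas phase that comes to 28.5 kcal/mol. The other yields a barrier in electronic energy above the minimum at the reactant end of the path at M06-2X/def2-TZVP//B3LYP-D3(BJ)/def2-SVP in the gas phase that comes to 28.9 kcal/mol. The reference method assigns the step a barrier in electronic energy above the minimum at the reactant end of the path at ωB97M-V/def2-TZVP//B3LYP-D3(BJ)/def2-SVP in the gas phase that comes to 27.1 kcal/mol. The blind forecast of 20.0 kcal/mol for the barrier in electronic energy above the minimum at the reactant end of the path at ωB97M-V/def2-TZVP//B3LYP-D3(BJ)/def2-SVP in the gas phase lies 7.1 kcal/mol under the calculated value.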